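Student: Where does this radical go, and what does it cost? `[CH:7](=[CH2:8])COc1c(CCCCC)c(oc([c:1]1)CCCC)=O>>C(CCc1oc(c(c2[c:1]1[C@H:7]([CH2:8])CO2)CCCCC)=O)C`

Tutor: How close do C7 and C1 stand at the transition state? Let us read the structures before we reach that number. The reactant has a six-membered ring that holds one oxygen atom and a carbonyl group. The radical sits on C1, a ring carbon that carries no substituent. One neighbour of C1 bears the butyl group. The other neighbour bears an oxygen atom, and a methylene group joins that oxygen to C7. C7 is the inner carbon of the double bond, and C8 is its terminal carbon. The pentyl group stands on the ring carbon beside the carbonyl carbon.

The reaction is a five-membered ring closure by an aryl radical on an allyl group.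

As drawn, C7-C1 forms and no bond breaks. The new ring holds C1, C7, the methylene carbon, the oxygen and the ring carbon bearing that oxygen. In the product, C8-C7 falls to a single bond and C8 carries the radical.

So, what does the new bond look like at the saddle point? The forming bond shows C7-C1 of length 2.32 Å at the saddle point, against a C7-C1 distance of 1.52 Å in the path's last minimum. And the double bond? Its two carbons show C8-C7 measuring 1.32 Å at the reactant end of the path, a C8-C7 distance of 1.35 Å at the saddle point and a C8-C7 distance of 1.49 Å at the product end.

How high is the climb, and where does the step finish? Now to the energies: barriers count from the minimum on the reactant side, as gas-phase electronic energy. OrbMol v2 (a neural network potential) provided energies and coordinates. The computation gives a barrier that comes to 3.5 kcal/mol. The whole step carries a -37.2 kcal/mol reaction energy from start to end of the path. The path began from one starting conformer. The potential was fitted to ωB97M-V in def2-TZVPD.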